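The structure `CO[C:1](=[CH2:8])[O:3][CH2:7][C:6](C(F)(F)F)=[CH2:9]` carries its substituents in two places. C1 bears a methoxy group besides O3 and its double bond to the methylene end C8. O3 leads through the methylene carbon C7 to C6, and C6 bears a trifluoromethyl group besides its double bond to the methylene end C9. C7, C8 and C9 carry hydrogens alone.

The reaction is `CO[C:1](=[CH2:8])[O:3][CH2:7][C:6](C(F)(F)F)=[CH2:9]>>CO[C:1]([CH2:8][CH2:9][C:6](C(F)(F)F)=[CH2:7])=[O:3]`. C8-C9 forms and O3-C7 breaks. C1-O3 rises to a double bond. C7-C6 rises to a double bond. C8-C1 drops to a single bond. C6-C9 drops to a single bond. The atoms C8, C1, O3, C7, C6 and C9 make up the reacting ring of six atoms. The fork here lies in shape alone: both paths make and break these same bonds, one through a chair transition state and the other through a boat.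

The forecaster reasoned that the boat would suffer from eclipsing along the forming and breaking bonds. The forecaster argued that the boat would also bring a poor alignment of the two allyl-like fragments. The chair should stagger the substituents. The methoxy group on C1 should barely discriminate between the two shapes. The trifluoromethyl group on C6 should point outward in both shapes and should leave the usual preference in place. With no substituents on C7, C8 or C9, nothing should penalize the chair. The forecaster expected that the chair transition state would lie below the boat by a gap typical of the unsubstituted parent system.

What follows is electronic energy at ωB97M-V/def2-TZVP on geometries from B3LYP-D3(BJ)/def2-SVP in the gas phase wherever nothing else is named, with each barrier counted from the reactant at its lowest located minimum. On the order of the two barriers, the blind forecast that the chair path would have the lower barrier holds: the barrier in electronic energy above the reactant at its lowest located minimum at ωB97M-V/def2-TZVP//B3LYP-D3(BJ)/def2-SVP in the gas phase on the boat path, 26.4 kcal/mol, is higher than that on the chair path, 22.5 kcal/mol. The blind forecast of 5.0 kcal/mol for the gap by which the chair path would lie below the other, both barriers taken in electronic energy above the reactant at its lowest located minimum at ωB97M-V/def2-TZVP//B3LYP-D3(BJ)/def2-SVP in the gas phase, came out 1.1 kcal/mol too large, which counts as a hit.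

With both barriers in hand, the barrier in electronic energy above the reactant at its lowest located minimum at ωB97M-V/def2-TZVP//B3LYP-D3(BJ)/def2-SVP in the gas phase of the boat path lies 3.9 kcal/mol above that of the chair path, and the chair path is favoured over the boat path, of the paths computed. The two paths share their end point, `C=C(CCC(=O)OC)C(F)(F)F`, and the reaction energy in electronic energy between the separate, relaxed molecules of the two sides at ωB97M-V/def2-TZVP//B3LYP-D3(BJ)/def2-SVP in the gas phase on the chair path, -37.6 kcal/mol, and that on the boat path, -37.6 kcal/mol, are about the same.

Bond orders are Wiberg bond orders in the IAO basis, at B3LYP-D3(BJ)/def2-SVP. How far have the bonds come at each saddle point? The transition state is early in both paths. The two paths are about the same in the mean share of their change in bond order that the two forming and breaking bonds have made, the share of its change in bond order that C8-C9 has made, the share of its change in bond order that O3-C7 has made and the synchronicity, all at the transition state. At the boat transition state, O3-C7 and C8-C9 are about equally far along.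

As a closing comparison, the barrier in electronic energy above the reactant at its lowest located minimum at B3LYP-D3(BJ)/def2-SVP in the gas phase on the boat path, 21.2 kcal/mol, is higher than that on the chair path, 18.5 kcal/mol.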